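How high is the barrier of this ring closure, and how far does the number differ from one level of theory to another?

Start with the ring of atoms in which the bonds change, and read it from the reaction as drawn: `C[C:1](=[CH2:4])[C:6](F)=[CH2:7].c1cc(C[CH:8]=[O:9])co1>>C[C:1]1=[C:6](F)[CH2:7][C@H:8](Cc2ccoc2)[O:9][CH2:4]1`. At the saddle point the reacting atoms form a ring of six, C7, C6, C1, C4, O9 and C8, and the transition state is exo. Now the bonds. C7-C8 is a new bond, and C4-O9 is a new bond. C6-C1 rises to a double bond. C7-C6 drops to a single bond, C1-C4 drops to a single bond, and C8-O9 drops to a single bond. Fluorine stands on C6 and the methyl group on C1, and C8 carries the methylene link to the furan ring, which is drawn alike on both sides.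

As drawn, from left to right, this step is a hetero-Diels-Alder reaction of a diene with a heterodienophile.

The saddle point and the minima on both sides were optimised at B3LYP-D3(BJ)/def2-SVP, and each other level here is a single point on those structures. What does the geometry's own level give for this step, and what do the others give on the same structures?

For the energies, unless the sentence names something else, read every energy as electronic energy at B3LYP-D3(BJ)/def2-SVP in the gas phase and every barrier as measured from the separated molecules. The climb from the two molecules to the saddle point comes out as a barrier of 18.7 kcal/mol at B3LYP-D3(BJ)/def2-SVP in the gas phase, in electronic energy, above the separated molecules. The step as a whole carries a -28.5 kcal/mol reaction energy at B3LYP-D3(BJ)/def2-SVP in the gas phase, in electronic energy, between the separate, relaxed molecules of the two sides.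

Next comes the single point at B3LYP-D3(BJ)/def2-TZVP. For the climb, the calculation has a barrier of 22.5 kcal/mol at B3LYP-D3(BJ)/def2-TZVP//B3LYP-D3(BJ)/def2-SVP in the gas phase, in electronic energy, above the separated molecules. For the whole step, it has a -21.6 kcal/mol reaction energy at B3LYP-D3(BJ)/def2-TZVP//B3LYP-D3(BJ)/def2-SVP in the gas phase, in electronic energy, between the separate, relaxed molecules of the two sides. How large is the shift in the barrier? In electronic energy in the gas phase, the change from B3LYP-D3(BJ)/def2-SVP to B3LYP-D3(BJ)/def2-TZVP//B3LYP-D3(BJ)/def2-SVP raises the barrier, counted from the separated molecules, by 3.8 kcal/mol.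

And with another functional on that basis set, ωB97X-D/def2-TZVP? Here the saddle point stands at a barrier of 24.9 kcal/mol at ωB97X-D/def2-TZVP//B3LYP-D3(BJ)/def2-SVP in the gas phase, in electronic energy, above the separated molecules. The whole step comes with a -27.7 kcal/mol reaction energy at ωB97X-D/def2-TZVP//B3LYP-D3(BJ)/def2-SVP in the gas phase, in electronic energy, between the separate, relaxed molecules of the two sides. Measured against the geometry's own level once again, in electronic energy in the gas phase, the change from B3LYP-D3(BJ)/def2-SVP to ωB97X-D/def2-TZVP//B3LYP-D3(BJ)/def2-SVP raises the barrier, counted from the separated molecules, by 6.2 kcal/mol.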